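What bonds change when the two molecules of `CS(=O)(=O)[N:5]=[N+:4]=[N-:9].C[C:2]#[C:6]c1cccc(C#N)c1>>CS(=O)(=O)[n:5]1[n:4][n:9][c:2](C)[c:6]1-c1cccc(C#N)c1` react, and how high is the barrier of this step?

The azide `CS(=O)(=O)[N:5]=[N+:4]=[N-:9]` bears a methanesulfonyl group on N5: N5 is bonded to the sulfur atom, which also carries a methyl group and two oxygen atoms. Its three nitrogen atoms stand in the line N5, N4, N9, with a formal positive charge on N4 and a formal negative charge on N9, and N9 is bonded to N4 alone. The alkyne `C[C:2]#[C:6]c1cccc(C#N)c1` has a methyl group on C2 and a benzene ring on C6, and that ring carries a cyano group in the meta position to C6.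

As drawn, from left to right, this step is a 1,3-dipolar cycloaddition of an azide to an alkyne.

Two bonds form in this step: N5-C6 and N9-C2. N5-C6 joins the nitrogen atom with the methanesulfonyl group to the alkyne carbon with the benzene ring. N9-C2 joins the terminal nitrogen atom to the alkyne carbon with the methyl group. C6-C2 is drawn as a triple bond in the alkyne and as a ring bond in the product. N5-N4 and N4-N9 are each drawn as a double bond in the azide and as a ring bond in the product. The formal charges on N4 and N9 are gone in the drawn product. The cyano group and the methanesulfonyl group are drawn alike on both sides of the arrow.

The product `C[c:2]1[n:9][n:4][n:5](S(C)(=O)=O)[c:6]1-c1cccc(C#N)c1` holds one new ring, five-membered, of three nitrogen atoms and two carbon atoms. In it N5 bears the methanesulfonyl group, C6 the benzene ring with its cyano group and C2 the methyl group, while N4 and N9 bear no substituent.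

Counted from the separated molecules; in this class two molecules meet at the saddle point; all at B3LYP-D3(BJ)/def2-SVP, geometries and harmonic frequencies too, as ideal gases at 298.15 K and 1 atm each. A Gibbs free energy of activation adds to the electronic barrier the changes in zero-point energy, thermal enthalpy and, times minus the temperature, entropy. In electronic energy 14.5 kcal/mol, in free energy 27.9 kcal/mol: this reaction's correction comes to +13.4 kcal/mol. Two molecules become one unit at the saddle point, so free motion turns into vibration: the entropy term alone comes to +13.2 kcal/mol. In the 132 reactions counted for this class the median correction is +12.4 kcal/mol, four in five from +11.5 kcal/mol to +14.1 kcal/mol; here it lies inside that range. Adding 12.4 kcal/mol to the electronic barrier of each of these reactions gave the one in free energy to within 1.7 kcal/mol in at least four cases in five: the margin to keep. Here: 26.9 kcal/mol by the sum, 27.9 kcal/mol by the calculation: 1.0 kcal/mol apart, inside the margin.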